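`CC[C:6](C(=O)OC)=[N+:9]=[N-:5].CS[C:4]#[CH:1]>>CC[C@:6]1(C(=O)OC)[N:9]=[N:5][C:4](SC)=[CH:1]1`

`CC[C:6](C(=O)OC)=[N+:9]=[N-:5].C[C:4]#[CH:1]>>CC[C@:6]1(C(=O)OC)[N:9]=[N:5][C:4](C)=[CH:1]1`

Taken from left to right as drawn, each of the two reactions is a 1,3-dipolar cycloaddition of a diazo compound to an alkyne.

One swap separates the two: C4 of the alkyne carries a methylthio group in the methylthio member and a methyl group in the methyl member. Left-hand side, for both: two separate molecules. One is the diazo compound, where C6 bears an ethyl group and a methyl ester group and is double-bonded to N9, with N5 at the end of the chain; N9 has a formal positive charge and N5 a formal negative one. The other is the alkyne, with the triple bond C1-C4 and a hydrogen on C1. Right-hand side, for both: one molecule with a ring of five atoms, running C6, N9, N5, C4, C1. Two new bonds close that ring, C6-C1 and N5-C4. C6-N9 drops to a single bond, and C1-C4 is drawn double there, down from triple. The formal charges on N9 and N5 are gone. Note for later: the changed group sits directly on C4, an atom whose bonds change, on the left-hand side and on the right-hand side, in the ring next to N5 and C1.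

Two reaction energies within 1.0 kcal/mol of each other are too close to call; otherwise the more negative one is named as the lower; the same structures, those optimised at B3LYP-D3(BJ)/def2-SVP, are used at both levels; for both members the reaction energy is taken between the separate, relaxed molecules of the two sides, right-hand side less left-hand side; what is compared throughout is the electronic reaction energy in the gas phase.

At B3LYP-D3(BJ)/def2-SVP the methylthio member shows a reaction energy of -46.6 kcal/mol, the methyl member one of -45.2 kcal/mol: the methylthio member is lower in reaction energy by 1.4 kcal/mol.

The methylthio member's reaction energy at B3LYP-D3(BJ)/def2-TZVP amounts to -39.8 kcal/mol, the methyl member's to -39.4 kcal/mol, 0.4 kcal/mol from each other: no lower member is named.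

The methyl member's reaction energy less the methylthio member's equals the energy of an exchange on paper, in which the methyl member's reaction runs forwards and the methylthio member's backwards.

From B3LYP-D3(BJ)/def2-SVP to B3LYP-D3(BJ)/def2-TZVP, +6.8 kcal/mol is the shift of the methylthio member's reaction energy and +5.8 kcal/mol that of the methyl member's; that takes the difference from +1.4 kcal/mol to +0.4 kcal/mol: a change of 1.0 kcal/mol.

For this class the count runs over 566 pairs, which draw on 491 reactions: a pair's difference changes by a median of 0.6 kcal/mol, against 5.3 kcal/mol for a reaction energy alone, both as sizes; in eight pairs out of ten the change is 1.2 kcal/mol or less; a lower member can be named at B3LYP-D3(BJ)/def2-SVP in 448 pairs: at B3LYP-D3(BJ)/def2-TZVP the same member is lower in 390, the other in 3, and the call is too close in 55; the pairs counted for the class include this pair.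

If a further pair from the class is to be judged, carry the difference at B3LYP-D3(BJ)/def2-SVP over unchanged; eight times out of ten the difference at B3LYP-D3(BJ)/def2-TZVP lies within 1.2 kcal/mol of that; the ranking is kept in 390 of 448 ranked pairs; a difference changes by 0.6 kcal/mol in the median, a reaction energy on its own shifts by 5.3 kcal/mol: at least twice as much; the counts compare one setting with the other and give no verdict on either level.

The rule, applied to this pair, misses by 1.0 kcal/mol, within the 1.2 kcal/mol allowed; and a ranking is possible at B3LYP-D3(BJ)/def2-SVP (the methylthio member lower) but not at B3LYP-D3(BJ)/def2-TZVP.

How often such an estimate holds was counted on some computed cases of the class; for further cases it may hold less often.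

With the geometries unchanged, a better level, ωB97M-V/def2-TZVP, gives reaction energies of -48.8 kcal/mol for the methylthio member and -48.6 kcal/mol for the methyl member.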